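The ring to watch at the saddle point holds six reacting atoms, and the step is `CO[c:4]1o[cH:9][cH:8][cH:1]1.CCC[CH:6]=[O:2]>>CCC[C@@H:6]1[C@:4]2(OC)O[C@@H:9]([CH:8]=[CH:1]2)[O:2]1`. Going round it: C4, C1, C8, C9, O2, C6. On the left, `CO[c:4]1[cH:1][cH:8][cH:9]o1` carries the methoxy group on C4, and its ring oxygen links C4 to C9. Its partner `CCC[CH:6]=[O:2]` has the propyl chain on C6, with O2 doubly bonded to C6. Two bonds form: C4-C6 and C9-O2. C1-C8 rises to a double bond. C4-C1 drops to a single bond, C8-C9 drops to a single bond, and C6-O2 drops to a single bond. The right side is `CCC[C@H]1O[C@@H]2C=C[C@@]1(OC)O2`. As drawn, from left to right, this step is a hetero-Diels-Alder reaction of a diene with a heterodienophile. The saddle point on this path is exo, with propyl as the reference group.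

The saddle point and the minima on both sides were optimised at B3LYP-D3(BJ)/def2-SVP in the gas phase. Every other level in these notes is a single point on those geometries. How high is the barrier? What reaction energy goes with it? And what does each of the other levels give for those two numbers?

Energies are given in electronic energy at B3LYP-D3(BJ)/def2-SVP in the gas phase and a barrier is counted from the separated molecules, unless something else is named. For the step as drawn, the calculation has a barrier of 27.0 kcal/mol at B3LYP-D3(BJ)/def2-SVP in the gas phase, in electronic energy, above the separated molecules. Alongside it comes a 3.2 kcal/mol reaction energy at B3LYP-D3(BJ)/def2-SVP in the gas phase, in electronic energy, between the separate, relaxed molecules of the two sides.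

Now the single points, one functional after another and, within each, one basis set after another. Start with B3LYP/def2-SVP. On those geometries, the calculation yields a barrier of 34.1 kcal/mol at B3LYP/def2-SVP//B3LYP-D3(BJ)/def2-SVP in the gas phase, in electronic energy, above the separated molecules. For the step as a whole there is a 10.0 kcal/mol reaction energy at B3LYP/def2-SVP//B3LYP-D3(BJ)/def2-SVP in the gas phase, in electronic energy, between the separate, relaxed molecules of the two sides. With B3LYP-D3(BJ)/def2-SVP as the reference, B3LYP/def2-SVP//B3LYP-D3(BJ)/def2-SVP gives a barrier, counted from the separated molecules, that is 7.1 kcal/mol higher, in electronic energy in the gas phase.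

What happens to the barrier with the basis set changed, at B3LYP-D3(BJ)/def2-TZVP? On the same geometries there is a barrier of 30.6 kcal/mol at B3LYP-D3(BJ)/def2-TZVP//B3LYP-D3(BJ)/def2-SVP in the gas phase, in electronic energy, above the separated molecules. Beside it stands a 7.9 kcal/mol reaction energy at B3LYP-D3(BJ)/def2-TZVP//B3LYP-D3(BJ)/def2-SVP in the gas phase, in electronic energy, between the separate, relaxed molecules of the two sides. With B3LYP-D3(BJ)/def2-SVP as the reference, B3LYP-D3(BJ)/def2-TZVP//B3LYP-D3(BJ)/def2-SVP gives a barrier, counted from the separated molecules, that is 3.6 kcal/mol higher, in electronic energy in the gas phase.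

The second functional comes in with PBE0-D3(BJ)/def2-SVP. Here the step carries a barrier of 23.9 kcal/mol at PBE0-D3(BJ)/def2-SVP//B3LYP-D3(BJ)/def2-SVP in the gas phase, in electronic energy, above the separated molecules. The two sides of the reaction are separated by a -4.1 kcal/mol reaction energy at PBE0-D3(BJ)/def2-SVP//B3LYP-D3(BJ)/def2-SVP in the gas phase, in electronic energy, between the separate, relaxed molecules of the two sides. With B3LYP-D3(BJ)/def2-SVP as the reference, PBE0-D3(BJ)/def2-SVP//B3LYP-D3(BJ)/def2-SVP gives a barrier, counted from the separated molecules, that is 3.1 kcal/mol lower, in electronic energy in the gas phase.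

The third functional appears with two basis sets, and ωB97X-D/def2-SVP goes first in these notes. On those geometries, the step shows a barrier of 29.0 kcal/mol at ωB97X-D/def2-SVP//B3LYP-D3(BJ)/def2-SVP in the gas phase, in electronic energy, above the separated molecules. With it goes a -0.6 kcal/mol reaction energy at ωB97X-D/def2-SVP//B3LYP-D3(BJ)/def2-SVP in the gas phase, in electronic energy, between the separate, relaxed molecules of the two sides. With B3LYP-D3(BJ)/def2-SVP as the reference, ωB97X-D/def2-SVP//B3LYP-D3(BJ)/def2-SVP gives a barrier, counted from the separated molecules, that is 2.0 kcal/mol higher, in electronic energy in the gas phase.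

That leaves ωB97X-D/def2-TZVP. On the same geometries, the calculation arrives at a barrier of 32.1 kcal/mol at ωB97X-D/def2-TZVP//B3LYP-D3(BJ)/def2-SVP in the gas phase, in electronic energy, above the separated molecules. Next to that comes a 3.6 kcal/mol reaction energy at ωB97X-D/def2-TZVP//B3LYP-D3(BJ)/def2-SVP in the gas phase, in electronic energy, between the separate, relaxed molecules of the two sides. With B3LYP-D3(BJ)/def2-SVP as the reference, ωB97X-D/def2-TZVP//B3LYP-D3(BJ)/def2-SVP gives a barrier, counted from the separated molecules, that is 5.1 kcal/mol higher, in electronic energy in the gas phase.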